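`CC(=O)[C:6]1([S@@:2](C)=[O:1])CC[CH2:7]1`

Let me start from what is drawn. The reactant holds a four-membered carbon ring. C6 is one ring carbon, and it carries two groups: an acetyl group and a methyl sulfinyl group. That second group is bound through S2, and S2 bears O1 and a methyl group. Next to C6 in the ring sits C7, a methylene carbon. H7 is one of its two hydrogens. The two remaining ring carbons are methylene carbons as well.

I write the step down: `CC(=O)[C:6]1([S@@:2](C)=[O:1])CC[CH2:7]1>>CC(=O)[C:6]1=[CH:7]CC1.C[S:2][OH:1]`. The step drawn here, read from left to right, is a sulfoxide syn elimination.

Now I read off the bonds. H7-C7 breaks. C6-S2 breaks. H7-O1 forms. C7-C6 rises to a double bond and S2-O1 drops to a single bond, as the drawn products show. The acetyl group stays on C6 on both sides of the arrow. S2 and O1 leave the ring, and they take H7 with them.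

I need my measures before I go on. By bond order is meant the Wiberg bond order in the IAO basis, by charge the IAO charge. Energies are given in electronic energy at B3LYP-D3(BJ)/def2-SVP in the gas phase and a barrier is counted from the minimum at the reactant end of the path, unless something else is named. The path runs in one stage.

I look at H7, which stands between C7 and O1, and I keep an eye on C6-S2. In the calculation, at 3% of the stretch of the path in which the bonds change, the electronic energy at B3LYP-D3(BJ)/def2-SVP in the gas phase is 5.5 kcal/mol above the minimum at the reactant end of the path, with H7-O1 at 2.11 Å (bond order 0.04), H7-C7 at 1.10 Å (0.91), C6-S2 at 2.04 Å (0.69).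

Where does the transition state lie? 63% of the stretch of the path in which the bonds change lies before the transition state. Its shape is s-cis: the oxygen of the carbonyl group on C6 stands on the same side of its bond to C6 as the forming double bond C7-C6.

I go back to H7-O1, H7-C7 and C6-S2 at that place. At 63% of the stretch of the path in which the bonds change, the electronic energy at B3LYP-D3(BJ)/def2-SVP in the gas phase is 22.1 kcal/mol above the minimum at the reactant end of the path, with H7-O1 at 1.31 Å (bond order 0.38), H7-C7 at 1.29 Å (0.50), C6-S2 at 2.57 Å (0.29). From the point at 63% of that stretch the energy has 17.0 kcal/mol yet to fall to the minimum at the product end of the path. The step comes out with a reaction energy of 5.1 kcal/mol between the minima at the two ends of the path, in electronic energy at B3LYP-D3(BJ)/def2-SVP in the gas phase.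

How high is the barrier? The calculation gives a barrier that comes to 22.1 kcal/mol above the minimum at the reactant end of the path, in electronic energy at B3LYP-D3(BJ)/def2-SVP in the gas phase. Right beside it stands a barrier that comes to 36.6 kcal/mol above the minimum at the reactant end of the path, in electronic energy at ωB97M-V/def2-TZVP//B3LYP-D3(BJ)/def2-SVP in the gas phase.

Is the transition state early, central or late by the bond orders? Early or late is judged here by the bond orders: on average the three forming and breaking bonds have come 53% of their way at the transition state (early under 40%, late over 60%), which makes it central; the place on the way, in per cent of the stretch, is a second measure.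

Now the two bonds to H7. Do H7-C7 and H7-O1 change together or one after the other? Along the path H7-C7 and H7-O1 change together.

Is either of those two bonds further along at the transition state? At the transition state, H7-C7 and H7-O1 are about equally far along.

One bond is still open. At what place on the path is C6-S2 half changed? C6-S2 is half changed at 53% of the stretch of the path in which the bonds change. The def2-SVP basis is too small for the bonds of oxidised sulfur. B3LYP-D3(BJ)/def2-SVP puts this step's reaction energy too low: on the same geometries ωB97M-V/def2-TZVP gives +14.7 kcal/mol.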